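`C[S@:4](=O)[O:2][CH2:6][C:9](c1cccc([N+](=O)[O-])c1)=[CH2:3]`

The sulfur atom S4 on the left of `C[S@:4](=O)[O:2][CH2:6][C:9](c1cccc([N+](=O)[O-])c1)=[CH2:3]>>C[S@@:4](=O)([CH2:3][C:9](c1cccc([N+](=O)[O-])c1)=[CH2:6])=[O:2]` carries a methyl group, a doubly bonded oxygen and the oxygen O2, and O2 is bonded to the methylene carbon C6, which is bonded to C9. C9 bears an aromatic ring with a nitro group meta to the point of attachment, and its double bond runs to the terminal methylene carbon C3. C3 and C6 each carry two hydrogens, and C9 between them carries none. As drawn, from left to right, this step is a [2,3] rearrangement of an allyl sulfinate to an allyl sulfone. The reactant is drawn with a defined configuration at S4. The new bond C3-S4 forms between the terminal methylene carbon and the sulfur atom, and the bond C6-O2 breaks, which detaches the other methylene carbon from the oxygen. C3-C9 drops to a single bond and C9-C6 rises to a double bond, so the carbon-carbon double bond of the product ends at C6, a terminal carbon, and C3 is the carbon attached to sulfur. O2-S4 rises to a double bond. In the product S4 has four neighbours: the methyl carbon, C3, O2 and the other oxygen, with both oxygens doubly bonded to it. At the saddle point the reacting atoms C3, C9, C6, O2 and S4 form a ring of five atoms. One level serves throughout, B3LYP-D3(BJ)/def2-SVP, and the energies are electronic; nothing was optimised in a solvent model: the gas-phase geometries are kept, and the energy in such a model is computed on them as they are; each barrier stands above the reactant at its lowest located minimum. For this step a barrier of 36.5 kcal/mol in the gas phase stands beside one of 32.8 kcal/mol in a conductor-like polarizable continuum model of acetonitrile: the change of medium shifts the barrier by -3.7 kcal/mol. Looking at all 96 counted steps of this class, a median shift of -3.2 kcal/mol is found, and a span of -4.4 kcal/mol to -2.5 kcal/mol for eight of ten; this step belongs to those counted and lies within that span. With a further step of the class in view, the estimate of the barrier in the conductor-like model of acetonitrile is the value in the gas phase less 3.2 kcal/mol; the margin that goes with the estimate is 1.2 kcal/mol (so far does the span reach from its median); what the margin covers is the shift's spread among the counted steps, not a model's error. This step's barrier by the rule is 36.5 kcal/mol less 3.2 kcal/mol, which is 33.3 kcal/mol, and the calculation in the conductor-like model of acetonitrile has 32.8 kcal/mol, so that 0.5 kcal/mol lies between the two, inside the margin; the barrier in the gas phase, left as it is, lies 3.7 kcal/mol from the value computed in the conductor-like model of acetonitrile.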